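The ring in which the bonds change at the saddle point of `[N-:1]=[N+:2]=[O:5].c1cncc([C:7]#[CH:8])c1>>c1cncc(-[c:7]2[n:1][n:2][o:5][cH:8]2)c1` holds five atoms: N1, N2, O5, C8 and C7. As drawn, from left to right, this step is a 1,3-dipolar cycloaddition of nitrous oxide to an alkyne. The structures of the two partners show what must happen. In `[N-:1]=[N+:2]=[O:5]` the atoms run in a chain, with N1 bonded to N2 and N2 bonded to O5; as drawn, N1 carries the formal negative charge, N2 the formal positive charge, and O5 none. In `[CH:8]#[C:7]c1cccnc1` the pyridine ring stands on C7, and C8 at the end of the alkyne bears a hydrogen. Two bonds form in this step: O5-C8 and N1-C7. The chain thereby closes onto the alkyne, and `c1cncc(-c2conn2)c1` as drawn carries a five-membered ring with no formal charge.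

The saddle point and the minima on both sides were optimised at B3LYP-D3(BJ)/def2-SVP; each further level discussed here is a single point on those structures. Two questions remain open. How high is the barrier of this step, and what is its reaction energy? And what does each further level give for the same structures?

The level is B3LYP-D3(BJ)/def2-SVP in the gas phase, the energies are given in electronic energy and a barrier is counted from the separated molecules, unless something else is named. The calculation arrives at a 24.1 kcal/mol barrier at B3LYP-D3(BJ)/def2-SVP in the gas phase, in electronic energy, above the separated molecules. For the step as a whole there is a -44.4 kcal/mol reaction energy at B3LYP-D3(BJ)/def2-SVP in the gas phase, in electronic energy, between the separate, relaxed molecules of the two sides.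

Next comes B3LYP/6-31G(d). The saddle point now carries a 26.7 kcal/mol barrier at B3LYP/6-31G(d)//B3LYP-D3(BJ)/def2-SVP in the gas phase, in electronic energy, above the separated molecules. The step as a whole has a -44.5 kcal/mol reaction energy at B3LYP/6-31G(d)//B3LYP-D3(BJ)/def2-SVP in the gas phase, in electronic energy, between the separate, relaxed molecules of the two sides. Set against B3LYP-D3(BJ)/def2-SVP, B3LYP/6-31G(d)//B3LYP-D3(BJ)/def2-SVP raises the barrier, counted from the separated molecules, by 2.6 kcal/mol; both barriers are in electronic energy in the gas phase.

A further single point uses ωB97X-D/def2-TZVP. Here the saddle point carries a 32.5 kcal/mol barrier at ωB97X-D/def2-TZVP//B3LYP-D3(BJ)/def2-SVP in the gas phase, in electronic energy, above the separated molecules. For the step as a whole, this calculation has a -42.3 kcal/mol reaction energy at ωB97X-D/def2-TZVP//B3LYP-D3(BJ)/def2-SVP in the gas phase, in electronic energy, between the separate, relaxed molecules of the two sides. Set against B3LYP-D3(BJ)/def2-SVP, ωB97X-D/def2-TZVP//B3LYP-D3(BJ)/def2-SVP raises the barrier, counted from the separated molecules, by 8.4 kcal/mol; both barriers are in electronic energy in the gas phase.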